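The bonds to be made and broken here are read from the reaction as drawn, `Br[C@@H:3]1[CH2:6][C:9](c2ccccc2)=[N:8]1>>Br/[CH:3]=[N:8]/[C:9](c1ccccc1)=[CH2:6]`. The reactant holds a four-membered ring. C3 carries the bromine atom, C9 carries the phenyl group, and C6 is the methylene carbon between them. The product as drawn is an open chain running from C3, still bearing bromine, through N8 and C9 to a methylene end at C6, with the phenyl group still on C9. C6-C3 breaks, and no pair of atoms that stood apart in the reactant becomes bonded. The other three changes are changes of order: N8-C3 rises to a double bond, C6-C9 rises to a double bond, and C9-N8 drops to a single bond.

The step drawn here, read from left to right, is a four-electron ring opening of a 1-azetine.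

The saddle point and the minima on both sides were optimised at B3LYP-D3(BJ)/def2-SVP, in the gas phase. Every other level in this discussion is a single point on those optimised geometries, and nothing that comes below rests on a reoptimisation at those levels. Three questions can then be put for this one saddle point. How high does it stand at each level? How far do the levels differ from one another? And does the open chain end up on the same side of the reactant at all of them, or does the sign of the reaction energy change?

For this discussion, barriers are counted from the reactant at its lowest located minimum; unless something else is named they are given in electronic energy, in the gas phase, at B3LYP-D3(BJ)/def2-SVP. In the calculation, the climb to the saddle point comes out as a barrier of 31.0 kcal/mol in electronic energy above the reactant at its lowest located minimum at B3LYP-D3(BJ)/def2-SVP in the gas phase. The first single point gives a barrier of 32.1 kcal/mol in electronic energy above the reactant at its lowest located minimum at B3LYP/6-31G(d)//B3LYP-D3(BJ)/def2-SVP in the gas phase. The second comes to a barrier of 31.2 kcal/mol in electronic energy above the reactant at its lowest located minimum at B3LYP/def2-SVP//B3LYP-D3(BJ)/def2-SVP in the gas phase. The third yields a barrier of 34.4 kcal/mol in electronic energy above the reactant at its lowest located minimum at ωB97M-V/def2-TZVP//B3LYP-D3(BJ)/def2-SVP in the gas phase.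

Now the far end of the step, the open chain set against the ring. The optimised minima give a -3.1 kcal/mol reaction energy in electronic energy between the separate, relaxed molecules of the two sides at B3LYP-D3(BJ)/def2-SVP in the gas phase. The first single point on them returns a 0.0 kcal/mol reaction energy in electronic energy between the separate, relaxed molecules of the two sides at B3LYP/6-31G(d)//B3LYP-D3(BJ)/def2-SVP in the gas phase. The second returns a -2.7 kcal/mol reaction energy in electronic energy between the separate, relaxed molecules of the two sides at B3LYP/def2-SVP//B3LYP-D3(BJ)/def2-SVP in the gas phase. The third returns a 1.5 kcal/mol reaction energy in electronic energy between the separate, relaxed molecules of the two sides at ωB97M-V/def2-TZVP//B3LYP-D3(BJ)/def2-SVP in the gas phase.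

What remains is the size of each shift in the barrier. Set against B3LYP-D3(BJ)/def2-SVP, B3LYP/6-31G(d)//B3LYP-D3(BJ)/def2-SVP raises the barrier, counted from the reactant at its lowest located minimum, by 1.2 kcal/mol, both in electronic energy in the gas phase. The second single point carries no dispersion term, and the question there is what that term does. At B3LYP-D3(BJ)/def2-SVP, in electronic energy, the D3(BJ) dispersion term moves the barrier, counted from the reactant at its lowest located minimum, by 0.2 kcal/mol, which counts as about the same. One single point remains. Set against B3LYP-D3(BJ)/def2-SVP, ωB97M-V/def2-TZVP//B3LYP-D3(BJ)/def2-SVP raises the barrier, counted from the reactant at its lowest located minimum, by 3.4 kcal/mol, both in electronic energy in the gas phase.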